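The groups at the reacting atoms can be read off the reaction as drawn: `CC(C)C[C:4]1=[CH:6][CH2:7][O:2][S@:9](=O)[CH2:8]1>>CC(C)C[C:4]([CH:6]=[CH2:7])=[CH2:8].O=[S:9]=[O:2]`. The step drawn here, read from left to right, is a retro-hetero-Diels-Alder loss of sulfur dioxide from a sultine to a diene.

What does the sultine carry? Its six-membered ring runs through C4, C6, C7, O2, S9 and C8 and closes from C8 back to C4. The ring holds one carbon-carbon double bond, between C4 and C6. An isobutyl group stands on C4, joined through its methylene carbon, and it is the one carbon substituent on the ring. C6 bears one hydrogen, while C7 and C8 are methylene carbons.

What sits at the heteroatoms? O2 links C7 to S9, and S9 links O2 to C8. S9 also bears an oxygen outside the ring, and it is a stereocentre as drawn. The sulfur and the ring oxygen thus bridge the two methylene carbons.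

Which bonds are lost? Two bonds break: C8-S9 and C7-O2. Each joins a methylene carbon to a heteroatom, and with both gone the ring is open.

What happens to the carbon skeleton? C4-C6 drops to a single bond. C8-C4 rises to a double bond, and so does C6-C7. O2-S9 also rises to a double bond. At the saddle point the reacting atoms form a ring of six atoms, and its shape is endo.

What is new in the products? The diene `[CH2:7]=[CH:6][C:4](=[CH2:8])CC(C)C` has its two double bonds at the ends of the carbon chain, with the isobutyl group still on C4. S9 leaves as `O=S=O`, bearing two oxygens and no carbon, and its stereocentre is gone.

On geometries from B3LYP-D3(BJ)/def2-SVP throughout: electronic energies in the gas phase, with barriers from the reactant at its lowest located minimum. This step's barrier is 21.7 kcal/mol at B3LYP/def2-SVP and 21.7 kcal/mol at B3LYP-D3(BJ)/def2-SVP: it moves by 0.0 kcal/mol. Of its class 105 steps are computed alike: for them that move has a median of -0.6 kcal/mol, and eight of ten lie between -2.0 kcal/mol and +0.1 kcal/mol: this step lies inside that span. In eight of ten or more of these steps the class's median, added to the barrier at B3LYP/def2-SVP, gave the barrier at B3LYP-D3(BJ)/def2-SVP to within 1.4 kcal/mol: on a next step of the class computed alike allow for that much. For this step too the sum came within the allowance: 21.1 kcal/mol, 0.6 kcal/mol from its barrier at B3LYP-D3(BJ)/def2-SVP; with nothing added the two barriers lie 0.0 kcal/mol apart; this step is itself among the 105 steps counted.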